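`Cl[C:7]([CH:10]=[C:4]=[O:2])=[O:1].N#Cc1cccc([CH:9]=[O:3])c1>>N#Cc1cccc([C@H:9]2[O:1][C:7](Cl)=[CH:10][C:4](=[O:2])[O:3]2)c1`

`Cl[C:7]([CH:10]=[C:4]=[O:2])=[O:1].C1COC([CH:9]=[O:3])O1>>Cl[C:7]1=[CH:10][C:4](=[O:2])[O:3][C@@H:9](C2OCCO2)[O:1]1`

Read from left to right, both reactions drawn here are of one class: each is a [4+2] cycloaddition of an alpha-oxoketene with a carbonyl compound to a 1,3-dioxin-4-one.

Same in both: the alpha-oxoketene partner. In it C10 is double-bonded to C4, C4 is double-bonded to O2, and C10 also carries the acid chloride carbon C7, which bears the chlorine and is double-bonded to O1. The other partner is an aldehyde in both reactions, with C9 double-bonded to O3 and one hydrogen on C9. Two bonds form in both, O1-C9 and C4-O3, and none breaks. C7-C10 rises to a double bond, while O1-C7, C10-C4 and C9-O3 each drop to a single bond.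

The one thing changed is the group on C9, and it sits directly on an atom that takes a new bond. In the 3-cyanophenyl member that group is a benzene ring bonded to C9, with the cyano group meta to C9. In the 1,3-dioxolan-2-yl member it is a cyclic acetal, bonded to C9 through the carbon between its two ring oxygens. That acetal ring has five members: three carbons and two oxygens.

Each product is a six-membered ring with two ring oxygens. Going around it: C9, O1, C7, C10, C4, O3, and back to C9. C7 keeps the chlorine, C4 keeps O2 as a carbonyl oxygen, and C9 keeps its hydrogen and the varied group.

For either member a barrier is the height above the separated molecules; the kind of energy and the medium stay the same throughout: electronic energy, in the gas phase; a gap is called only where it is larger than 1.0 kcal/mol; each structure is the one optimised at B3LYP-D3(BJ)/def2-SVP, whatever the level of its energy.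

The barriers at M06-2X/def2-TZVP are 6.5 kcal/mol for the 3-cyanophenyl member and 4.2 kcal/mol for the 1,3-dioxolan-2-yl member: the two lie 2.3 kcal/mol apart, and the 1,3-dioxolan-2-yl member has the lower barrier.

The 3-cyanophenyl member comes to a barrier of 5.3 kcal/mol at ωB97M-V/def2-TZVP, the 1,3-dioxolan-2-yl member to one of 3.3 kcal/mol; between the two lies a gap of 2.0 kcal/mol, the 1,3-dioxolan-2-yl member being the lower.

Between M06-2X/def2-TZVP and ωB97M-V/def2-TZVP the two barriers move by -1.2 kcal/mol (the 3-cyanophenyl member) and -0.9 kcal/mol (the 1,3-dioxolan-2-yl member); the gap, the 1,3-dioxolan-2-yl member's barrier less the 3-cyanophenyl member's, goes from -2.3 kcal/mol to -2.0 kcal/mol: a move of 0.3 kcal/mol.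

Taking the counted pairs of the class together, 628 pairs of 377 reactions, the median size of a barrier's move is 1.3 kcal/mol, that of a gap's move 0.3 kcal/mol; 0.6 kcal/mol or less is the move of eight gaps in ten; counted over the 302 pairs whose gap is called at M06-2X/def2-TZVP: the same order at ωB97M-V/def2-TZVP in 245, the other order in none, too close to call in 57; the count takes in this pair too.

When a further pair of the class is taken up, the gap at M06-2X/def2-TZVP stands for the gap at ωB97M-V/def2-TZVP, give or take 0.6 kcal/mol in eight cases of ten; against a gap's 0.3 kcal/mol, a barrier's own median move is 1.3 kcal/mol: twice as much or more; the 0.6 kcal/mol comes from the spread of the gaps' moves and says nothing of the error of either level.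

For this pair the gap's move is 0.3 kcal/mol: within the 0.6 kcal/mol that covers eight cases of ten; the order of the two holds, with the 1,3-dioxolan-2-yl member the lower at M06-2X/def2-TZVP as at ωB97M-V/def2-TZVP.

How often such an estimate holds was counted on some computed cases of the class; for further cases it may hold less often.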